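`O=CC[C:2](=[O:1])[OH:9].[O:8]=[CH:11][OH:10]`

Two new bonds have to be made, H9-O8 and O1-H10, and two old ones have to be broken, H9-O9 and H10-O10. All four run to hydrogen: H9 and H10 are the two atoms that change partners. The reaction as drawn is `O=CC[C:2](=[O:1])[OH:9].[O:8]=[CH:11][OH:10]>>O=CC[C:2]([OH:1])=[O:9].[OH:8][CH:11]=[O:10]`. The step drawn here, read from left to right, is a tautomerisation by a 1,3-proton shift over a carboxylic acid.

One molecule on the left carries an aldehyde group at one end of its chain and a carboxylic acid group at the other, with C2 as the acid carbon; O1 is its carbonyl oxygen and O9 holds H9. The other molecule has C11 as its sole carbon, with O8 as the carbonyl oxygen and O10 holding H10. Each molecule hands a hydrogen to its partner: H9 goes from O9 over to O8, and H10 goes from O10 over to O1. In the drawing the double bonds swap places as well: C2-O1 drops to a single bond and O9-C2 rises to a double bond, while O8-C11 drops to a single bond and C11-O10 rises to a double bond. The two sides show the same two compounds, with the labels traded.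

Three things are open for anyone planning around this step: where the transition state lies, how high it stands, and how the bonds move against one another. Some housekeeping on the numbers: what follows is electronic energy at B3LYP-D3(BJ)/ma-def2-SVP (with p functions on hydrogen) in a conductor-like polarizable continuum model of water wherever nothing else is named, with each barrier counted from the complex of the two partners; the geometries were optimised in that medium too. Bond orders are Wiberg bond orders in the IAO basis and charges are IAO charges.

Watch H9 and H10 and their four bonds to oxygen. 7% into the stretch of the path in which the bonds change, the electronic energy at B3LYP-D3(BJ)/ma-def2-SVP (with p functions on hydrogen) in a conductor-like polarizable continuum model of water stands at 0.7 kcal/mol above the complex of the two partners; H9-O8 is 1.53 Å long (bond order 0.20), O1-H10 is 1.52 Å long (0.20), H9-O9 is 1.02 Å long (0.65), H10-O10 is 1.02 Å long (0.65).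

Where does the transition state lie? The transition state lies at 50% of the stretch of the path in which the bonds change. How high does it stand? The calculation gives a barrier of 5.9 kcal/mol in electronic energy above the complex of the two partners at B3LYP-D3(BJ)/ma-def2-SVP (with p functions on hydrogen) in a conductor-like polarizable continuum model of water. Beside it stands a barrier of 6.8 kcal/mol in electronic energy above the complex of the two partners at ωB97M-V/def2-TZVP//B3LYP-D3(BJ)/ma-def2-SVP (with p functions on hydrogen) in a conductor-like polarizable continuum model of water.

How far have the four bonds moved at that point? The four forming and breaking bonds have made 50% of their change in bond order at the transition state, on average: by that measure (under 40% early, over 60% late) it is central; where it lies on the way, in per cent of the stretch, is another measure. Do the new bonds O1-H10 and H9-O8 change together or one after the other? Along the path O1-H10 and H9-O8 change together. Which of those two has come further at the transition state? At the transition state, O1-H10 and H9-O8 are about equally far along. And the two bonds that break, H10-O10 and H9-O9? Along the path H10-O10 and H9-O9 change together.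

Read the same four bonds once more, with H9-O8 and O1-H10 as the pair to watch. 92% into the stretch of the path in which the bonds change, the electronic energy at B3LYP-D3(BJ)/ma-def2-SVP (with p functions on hydrogen) in a conductor-like polarizable continuum model of water stands at 0.9 kcal/mol above the complex of the two partners; H9-O8 is 1.02 Å long (bond order 0.65), O1-H10 is 1.02 Å long (0.65), H9-O9 is 1.52 Å long (0.20), H10-O10 is 1.53 Å long (0.20). The step as a whole carries a reaction energy of 0.2 kcal/mol in electronic energy between the minima at the two ends of the path at B3LYP-D3(BJ)/ma-def2-SVP (with p functions on hydrogen) in a conductor-like polarizable continuum model of water.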